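Start with the groups on the reacting atoms. In `Fc1c(F)c(F)c(/[CH:7]=[S+:4]/[O-:1])c(F)c1F`, C7 carries one hydrogen and a pentafluorophenyl ring, and a double bond joins it to S4. S4 carries O1 and nothing else, with a formal plus charge on the sulfur and a formal minus charge on the oxygen. The reacting atoms of this molecule are a chain of three: C7, S4, O1. The partner is `FC(F)(F)[C:2]#[CH:6]`, a small molecule built around one triple bond, with C2 and C6 at its two ends. C2 carries a trifluoromethyl group, and C6 carries one hydrogen.

The two molecules join at both ends of each reacting unit. C7-C2 forms, a new bond from the carbon of the sulfur compound to the substituted carbon of the triple bond. O1-C6 forms as well, a new bond from the oxygen to the terminal carbon. C7-S4 drops to a single bond, and C2-C6 drops to a double bond.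

The product is `Fc1c(F)c(F)c([C@@H:7]2[S:4][O:1][CH:6]=[C:2]2C(F)(F)F)c(F)c1F`, and it has a ring of five atoms. Going round it, one meets C7, S4, O1, C6 and C2, and then C7 again. The sulfur and the oxygen stand next to each other in the ring, and the formal charges are gone. C7 keeps its hydrogen and its pentafluorophenyl ring, and it is a stereocentre as drawn, bonded to S4 and C2. The trifluoromethyl group stays on C2, which sits next to C7. C6 keeps its hydrogen and is now bonded to O1. The ring double bond therefore has the oxygen on one end and the trifluoromethyl group on the other.

A card of this reaction's class is counted over 49 reactions that we have computed ourselves, each with a path that joins its two ends; each is, as drawn, a 1,3-dipolar cycloaddition of a sulfine (a thiocarbonyl oxide) to an alkyne; all of them are computed here along the path that bonds the substituted carbon of the alkyne to the carbon end of the dipole, and vary in the group trans to the oxygen on the thiocarbonyl S-oxide's hydrogen-bearing carbon and in the group on the triple bond; of this reaction the same holds, and the card was counted without it. At ωB97M-V/def2-TZVP//B3LYP-D3(BJ)/def2-SVP in the gas phase, all energies are electronic; a barrier counts from the separated molecules. From 14.8 kcal/mol to 23.4 kcal/mol run the middle eight tenths of the card's barriers; their median, 16.8 kcal/mol, is what the card estimates for this reaction. With each member left out in turn, the median of the others misses its barrier by 2.6 kcal/mol on the mean and comes within two kcal/mol for 53% of them. This reaction's calculated barrier is 16.0 kcal/mol. This barrier lies inside the span in which eight of ten of the card's barriers lie. At 0.8 kcal/mol too high, the estimate's miss is smaller than the card's mean error of 2.6 kcal/mol. At the saddle point, C7-C2: between 2.29 Å and 2.43 Å in eight of ten of the card's reactions, 2.35 Å in their median, which is the estimate, 2.33 Å in the calculation, 0.02 Å apart; O1-C6: between 1.92 Å and 2.09 Å in eight of ten of the card's reactions, 2.02 Å in their median, which is the estimate, 2.00 Å in the calculation, 0.02 Å apart. C7-C2 is the longer of the two forming bonds in the card's estimate and in the calculation alike. Judged by how far the bond changes have come, the transition state is early.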